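`C/[CH:6]=[CH:8]\O.[H]/N=[CH:7]\[NH:1]O`

Reading the drawing the way I read any scheme, a methyl group sits on C6 and a hydroxyl group on C8 of the alkene partner, while in the other partner a hydroxyl group sits on N1 and a doubly bonded nitrogen on C7: `C/[CH:6]=[CH:8]\O.[H]/N=[CH:7]\[NH:1]O>>[H]/N=[CH:7]\[C@H:6](C)[C@H:8](O)[NH:1]O`. What changes in this step is this: a carbon-carbon bond forms, a carbon-nitrogen bond forms, a carbon-nitrogen bond breaks and a carbon-carbon double bond becomes a single bond; the class of this step holds steps that start from two molecules, taken from a public data set and computed anew, that share one pattern of such changes with it. For the class it counts which bonds change and which of them share an atom, nothing else in the molecules; no member has more than 10 non-hydrogen atoms.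

The molecule on the left is an enol: C6 and C8 share the double bond, and each of them also bears one hydrogen. The molecule on the right is an open chain in which a nitrogen with its own hydrogen is doubly bonded to C7. C7 also bears one hydrogen and a single bond to N1, and N1 also bears one hydrogen. Between the two molecules, C6-C7 forms and C8-N1 forms, while N1-C7 breaks and C8-C6 drops to a single bond. At the saddle point the reacting atoms C6, C7, C8 and N1 form a ring of four atoms. In the product, C7 bears C6 where it bore N1, C6 bears the methyl group, a hydrogen, C7 and C8, and C8 bears the hydroxyl group, a hydrogen, C6 and N1. C6 and C8 are both drawn as stereocentres.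

Barriers from the separated molecules, in electronic energy, in the gas phase, on geometries optimised at B3LYP-D3(BJ)/def2-SVP. At B3LYP/def2-SVP this step's barrier is 56.2 kcal/mol, at B3LYP-D3(BJ)/def2-SVP 50.3 kcal/mol: a move by -5.9 kcal/mol. In its class, 217 steps computed alike, the same change comes to -7.1 kcal/mol in the median and to between -9.3 kcal/mol and -5.9 kcal/mol in eight of ten: this step lies at the upper edge of that span. To estimate the barrier at B3LYP-D3(BJ)/def2-SVP of a next step computed alike, take its barrier at B3LYP/def2-SVP, add the median of the class and keep 2.2 kcal/mol as allowance; eight of ten or more of the counted steps lay inside. If nothing is added, this step's barrier at B3LYP/def2-SVP is 5.9 kcal/mol off the one at B3LYP-D3(BJ)/def2-SVP; the class's median added gives a sum of 49.1 kcal/mol, 1.2 kcal/mol away: within the allowance. The 217 steps counted include this step.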